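Look at the two molecules as drawn, `COCc1cccc([C:8]#[N+:7][S-:4])c1` and `CCOc1cccc([C:8]#[N+:7][S-:4])c1`, and at their partner `[CH2:5]=[CH:6]C`. What sits on the reacting atoms? C8 carries the aryl ring, N7 stands between C8 and S4, and S4 is the terminal atom with the formal negative charge. On the alkene, C6 carries the methyl group and C5 is the methylene end. The new bonds are C8-C5 and S4-C6, C8-N7 drops from a triple to a double bond, and C5-C6 drops to a single bond. The product closes a five-membered ring.

So where do the two reactions differ? You find one group on the aryl ring. The methoxymethyl member has a methylene between ring and oxygen, and the ethoxy member has its oxygen directly on the ring. That group stands meta to the ring carbon that bears C8. It sits on no atom that gains a bond, and on no neighbour of one.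

What should a meta group do? The forecaster reasoned that it could act on C8 only through a weak inductive channel across the ring. It judged the ethoxy group a mild inductive acceptor, and it judged the methoxymethyl group close to neutral. The forecaster thought such a pull would help the alkene interaction slightly and dampen the donor character slightly. These opposing influences should leave both transition states nearly unchanged in energy. The forecaster concluded that the two barriers would be the same.

What follows is electronic energy at ωB97M-V/def2-TZVP on geometries from B3LYP-D3(BJ)/def2-SVP in the gas phase wherever nothing else is named, with each barrier counted from the separated molecules. On the size of the gap, the blind forecast of 0.2 kcal/mol for the gap between the two barriers in electronic energy above the separated molecules at ωB97M-V/def2-TZVP//B3LYP-D3(BJ)/def2-SVP in the gas phase came out 1.0 kcal/mol too small. The blind forecast that the two barriers would come out about the same does not hold: the barrier in electronic energy above the separated molecules at ωB97M-V/def2-TZVP//B3LYP-D3(BJ)/def2-SVP in the gas phase for the methoxymethyl member, 9.6 kcal/mol, is lower than that for the ethoxy member, 10.8 kcal/mol. The barrier in electronic energy above the separated molecules at ωB97M-V/def2-TZVP//B3LYP-D3(BJ)/def2-SVP in the gas phase of the ethoxy member lies 1.2 kcal/mol above that of the methoxymethyl member.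

Now you go to each transition state and read it one feature at a time. What can you compare there? The bond orders are of Wiberg's kind, in the IAO basis and the charges are IAO charges, at B3LYP-D3(BJ)/def2-SVP. The transition state is early in both members. Take the progress of C8-C5 and S4-C6, then the charges on the reacting atoms, then the evenness of the two new bonds. The two members are about the same in the mean share of their change in bond order that the two forming bonds have made, the charge on C8, the charge on S4, the charge on C5, the charge on C6 and the synchronicity, all at the transition state.

Where does the step end? The calculation puts the product side at a reaction energy of -52.7 kcal/mol in electronic energy between the separate, relaxed molecules of the two sides at ωB97M-V/def2-TZVP//B3LYP-D3(BJ)/def2-SVP in the gas phase for the methoxymethyl member. Beside it stands a reaction energy of -51.7 kcal/mol in electronic energy between the separate, relaxed molecules of the two sides at ωB97M-V/def2-TZVP//B3LYP-D3(BJ)/def2-SVP in the gas phase for the ethoxy member.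

And the barriers from the method behind the geometries? The barrier in electronic energy above the separated molecules at B3LYP-D3(BJ)/def2-SVP in the gas phase for the methoxymethyl member, 5.0 kcal/mol, and that for the ethoxy member, 5.9 kcal/mol, are about the same.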